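`O=C1CCC[C:3](Cl)=[CH:10]1.FC(F)(F)[C:7](=[O:2])[O:5][OH:4]`

I start with what is drawn. C3 carries a chlorine, and C10 carries a hydrogen. C3 and C10 are the two ends of a double bond in a six-membered ring. C10 stands next to the carbonyl carbon of that ring. In the other molecule, C7 carries the trifluoromethyl group and the carbonyl oxygen O2. C7 is also joined to O5, O5 to O4, and O4 to H4.

Here is the step as drawn: `O=C1CCC[C:3](Cl)=[CH:10]1.FC(F)(F)[C:7](=[O:2])[O:5][OH:4]>>O=C1CCC[C@@:3]2(Cl)[C@@H:10]1[O:4]2.FC(F)(F)[C:7]([OH:2])=[O:5]`.

As drawn, from left to right, this step is an epoxidation of an alkene by a peracid (the Prilezhaev reaction).

I read the changes off the two sides. O4 ends up on both ring carbons, so C10-O4 forms and C3-O4 forms. C10-C3 drops to a single bond. O4-O5 breaks and O4-H4 breaks. H4-O2 forms. O5-C7 rises to a double bond, and C7-O2 drops to a single bond.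

The forecaster reasoned that the ketone and the chlorine would each deactivate the alkene toward an electrophilic oxygen donor. It reasoned that the trifluoromethyl group would make the peracid a strong oxidant. The forecaster judged that these two influences would balance to give the barrier. It reasoned that the step should run downhill, with a weak oxygen-oxygen bond and a carbon-carbon pi bond traded for two carbon-oxygen bonds. The ring substituents were thought to reduce that gain slightly.

I need a convention before any number. Energies are given in electronic energy at ωB97M-V/def2-TZVP//B3LYP-D3(BJ)/def2-SVP in the gas phase and a barrier is counted from the separated molecules, unless something else is named.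

The calculation gives a barrier that comes to 21.9 kcal/mol above the separated molecules, in electronic energy at ωB97M-V/def2-TZVP//B3LYP-D3(BJ)/def2-SVP in the gas phase.

The blind forecast of 21.0 kcal/mol for the barrier in electronic energy above the separated molecules at ωB97M-V/def2-TZVP//B3LYP-D3(BJ)/def2-SVP in the gas phase turned out 0.9 kcal/mol too low, which counts as a hit.

Where do I count from? So far I have used the separated molecules. The two partners also form a complex at the start of the path. Moving the zero there, I get a barrier that comes to 31.4 kcal/mol above the complex of the two partners, in electronic energy at ωB97M-V/def2-TZVP//B3LYP-D3(BJ)/def2-SVP in the gas phase.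

I compare the two zeros once more at the level of the geometries. Counted from the complex of the two partners the barrier in electronic energy at B3LYP-D3(BJ)/def2-SVP in the gas phase is 14.3 kcal/mol higher than counted from the separated molecules. One caution: in a basis of this size each partner borrows the other's basis functions once the two are close, which lowers the complex and the transition state by a few kcal/mol against the separated molecules (basis-set superposition).

Next I hold the structures fixed and change the method.

Level after level on the same structures (the saddle point and the minima on both sides, from B3LYP-D3(BJ)/def2-SVP), the barrier in electronic energy above the separated molecules in the gas phase reads 9.9 kcal/mol at B3LYP-D3(BJ)/def2-SVP, 26.5 kcal/mol at M06-2X/def2-TZVP, 13.8 kcal/mol at PBE0-D3(BJ)/def2-SVP, 16.0 kcal/mol at PBE0-D3(BJ)/def2-TZVP and 21.9 kcal/mol at ωB97M-V/def2-TZVP.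

I set these against the reference one at a time. With B3LYP-D3(BJ)/def2-SVP as the reference, PBE0-D3(BJ)/def2-SVP//B3LYP-D3(BJ)/def2-SVP gives a barrier, counted from the separated molecules, that is 3.9 kcal/mol higher, in electronic energy in the gas phase. Then, with B3LYP-D3(BJ)/def2-SVP as the reference, PBE0-D3(BJ)/def2-TZVP//B3LYP-D3(BJ)/def2-SVP gives a barrier, counted from the separated molecules, that is 6.1 kcal/mol higher, in electronic energy in the gas phase. Lastly, with B3LYP-D3(BJ)/def2-SVP as the reference, M06-2X/def2-TZVP//B3LYP-D3(BJ)/def2-SVP gives a barrier, counted from the separated molecules, that is 16.6 kcal/mol higher, in electronic energy in the gas phase.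

A continuum solvent comes last. At B3LYP-D3(BJ)/def2-SVP, in electronic energy, a conductor-like polarizable continuum model of acetonitrile in place of the gas phase lowers the barrier, counted from the separated molecules, by 1.9 kcal/mol, and at B3LYP-D3(BJ)/def2-SVP, in electronic energy, the SMD (solvation model based on density) continuum model of acetonitrile in place of the gas phase lowers the barrier, counted from the separated molecules, by 1.6 kcal/mol.

I turn to the other solvent. At B3LYP-D3(BJ)/def2-SVP, in electronic energy, a conductor-like polarizable continuum model of toluene in place of the gas phase moves the barrier, counted from the separated molecules, by 0.9 kcal/mol: the two values count as about the same, and at B3LYP-D3(BJ)/def2-SVP, in electronic energy, the SMD (solvation model based on density) continuum model of toluene in place of the gas phase moves the barrier, counted from the separated molecules, by 0.3 kcal/mol: the two values count as about the same.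

Now I go to where the step leads. The step has a reaction energy of -49.4 kcal/mol between the minima at the two ends of the path, in electronic energy at ωB97M-V/def2-TZVP//B3LYP-D3(BJ)/def2-SVP in the gas phase. I note a reaction energy of -46.1 kcal/mol between the minima at the two ends of the path, in electronic energy at B3LYP-D3(BJ)/def2-SVP in the gas phase. I also get a reaction energy of -49.7 kcal/mol between the separate, relaxed molecules of the two sides, in electronic energy at ωB97M-V/def2-TZVP//B3LYP-D3(BJ)/def2-SVP in the gas phase.

The blind forecast of -50.0 kcal/mol for the reaction energy in electronic energy between the separate, relaxed molecules of the two sides at ωB97M-V/def2-TZVP//B3LYP-D3(BJ)/def2-SVP in the gas phase turned out 0.3 kcal/mol too low, which counts as a hit.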